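The rearrangement `FC(F)(F)[C:9]([C@H:1](c1ccccc1)[CH2:7][CH:3]=[CH2:6])=[CH2:8]>>FC(F)(F)/[C:9](=[CH:1]/c1ccccc1)[CH2:8][CH2:6][CH:3]=[CH2:7]` has one bond to make, C6-C8, and one bond to break, C7-C1. Reading along the carbon chain of the reactant gives the sequence C8, C9, C1, C7, C3, C6. This chain has the double bond C9-C8 at one end, the double bond C6-C3 at the other end, and the saturated carbons C1 and C7 between them. C8 and C6 are the two methylene ends of the chain, and these are the atoms that the new bond joins. C9 bears the trifluoromethyl group and has no hydrogen. C1 is the stereocentre of the reactant: it bears the phenyl group and one hydrogen, and it is joined to C9 and C7. C7 is a methylene carbon joined to C3, which bears one hydrogen. Valence fixes the rest of the change. On one side of the chain, C9-C8 drops to a single bond and C1-C9 rises to a double bond. On the other side, C6-C3 drops to a single bond and C3-C7 rises to a double bond. The product chain reads C1, C9, C8, C6, C3, C7. It has the double bond C1-C9 at one end, the double bond C3-C7 at the other end, and the methylene carbons C8 and C6 between them. Reactant and product are isomers. The trifluoromethyl group stays on C9 and the phenyl group stays on C1, which is a double-bond carbon in the product, with the stereocentre gone. C7 becomes the methylene end of the product. At the saddle point of the calculation, the reacting atoms C1, C9, C8, C6, C3 and C7 form a ring of six atoms with the shape of a boat.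

Each number in a solvent rests on single points at the gas-phase geometries, in electronic energy at B3LYP-D3(BJ)/def2-SVP, and is set against the gas phase; the barrier is counted from the minimum at the reactant end of the path; up to 0.5 kcal/mol counts as about the same. The calculation gives this rearrangement a barrier of 36.1 kcal/mol in the gas phase. Acetonitrile raises the barrier by 0.4 kcal/mol in the conductor-like model and raises it by 0.1 kcal/mol in SMD: both count as about the same as in the gas phase. Toluene raises the barrier by 0.3 kcal/mol in the conductor-like model and lowers it by 0.3 kcal/mol in SMD: both count as about the same as in the gas phase. Between the two solvents in the conductor-like model the barrier differs by 0.1 kcal/mol, which counts as about the same. The charges are IAO charges. The labelled atoms are the carbons C1, C3, C6, C7, C8 and C9 of the drawn chain, and at them C6-C8 forms, C7-C1 breaks, C9-C8 drops to a single bond, C6-C3 drops to a single bond, C1-C9 rises to a double bond and C3-C7 rises to a double bond. Signs aside, the labelled atoms bear about as much charge at the transition state as at the reactant end of the path. Of every 100 steps computed alike whose labelled atoms bear about as much charge, signs aside, at the transition state, acetonitrile in the conductor-like model lowers the barrier in 48, leaves it about the same in 35 and raises it in 17: this step is one of the 35 with about the same barrier; in SMD acetonitrile leaves this step's barrier about the same. On the same geometries the more reliable ωB97M-V/def2-TZVP gives this step a gas-phase barrier of 44.8 kcal/mol.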